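In `C[CH2:8][O:6][NH:5]C#N>>C[CH2:8][N@H+:5](C#N)[O-:6]`, the methylene carbon C8 bears a methyl group and O6, and N5 bears a hydrogen, a cyano group and O6. The class of this step gathers steps that start from one molecule, drawn from two public data sets and recomputed alike, in each of which, as here, a carbon-nitrogen bond forms and a carbon-oxygen bond breaks. The class takes in which changing bonds share an atom and leaves out all else in a structure; in size the members go up to 10 non-hydrogen atoms. The reactant `C[CH2:8][O:6][NH:5]C#N` is a neutral open chain of six non-hydrogen atoms, with no formal charge on any atom. O6 has two single bonds, one to C8 and one to N5. N5 has three single bonds, to O6, to the cyano carbon and to its hydrogen. The cyano group is a carbon triple-bonded to a terminal nitrogen, and its carbon is the atom attached to N5. Two bonds change, and C8 is the atom they share: C8-N5 forms and C8-O6 breaks, and the ethyl group passes from O6 to the neighbouring N5. In the product `C[CH2:8][N@@H+:5]([O-:6])C#N`, the new bond gives N5 four substituents, namely the ethyl, cyano, hydrogen and O6, and a formal positive charge, and O6, bonded to N5 alone, bears a formal negative charge. The four groups on N5 differ, and the product is drawn as one configuration at that centre. On geometries from B3LYP-D3(BJ)/def2-SVP throughout: electronic energies in the gas phase, with barriers from the minimum at the reactant end of the path. -2.5 kcal/mol: by so much this step's barrier moves from M06-2X/def2-TZVP, 80.8 kcal/mol, to ωB97M-V/def2-TZVP, 78.3 kcal/mol. Its class, 120 steps computed alike, has a median of -2.3 kcal/mol for that change, with eight of ten from -3.1 kcal/mol to -0.2 kcal/mol: this step lies inside that span. For a next step of this class computed alike, add the class's median to its barrier at M06-2X/def2-TZVP and allow 2.1 kcal/mol either way for the barrier at ωB97M-V/def2-TZVP: it held in eight of ten or more of these steps. With nothing added this step's barriers at M06-2X/def2-TZVP and at ωB97M-V/def2-TZVP lie 2.5 kcal/mol apart; once the median is added the distance is 0.2 kcal/mol (the sum: 78.5 kcal/mol): within the allowance. This step belongs to the 120 steps counted.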